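What can be read off the drawings before any number is asked for? Both members take up `[H][H]` on a carbon-oxygen double bond. In the methyl(vinyl)amino member, `C=CN(C)[C:7](N)=[O:6]`, C7 carries O6, an amino group and the nitrogen of the methyl(vinyl)amino group. In the 1-(dimethylamino)vinyl member, `C=C(N(C)C)[C:7](N)=[O:6]`, C7 carries O6, the same amino group and an alkene carbon that bears the dimethylamino group. The varied group sits directly on C7, an atom that gains a bond. Between reactants and product C7-Ha forms, O6-Hb forms and Hb-Ha breaks, and the four reacting atoms make a ring of four at the saddle point. The whole step for one member is `C=CN(C)[C:7](N)=[O:6].[H][H]>>C=CN(C)[CH:7](N)[OH:6]`.

What would one make of this without a calculation? The forecaster reasoned that two nitrogen atoms directly on C7 stabilise the reactant strongly and shield the carbon from Ha. It thought that a tetrahedral C7 would give up this stabilisation, and that the transition state would pay a share of the loss. In the forecaster's view the dimethylamino group of the other member would reach the carbonyl group only through the alkene (a mistake, as it is cross-conjugated and donates to the terminal alkene carbon, not to the carbonyl group), and that supposed weaker link should mean a smaller sacrifice at C7. The 1-(dimethylamino)vinyl member was therefore expected to have the lower barrier.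

What has to be fixed before an energy can be quoted? The convention: unless something else is named, an energy here is an electronic energy at B3LYP-D3/TZVP in the gas phase, and a barrier is counted from the separate reactants, each as the data set optimised it on its own. The energies are the RGD1 data set's own, at B3LYP-D3/TZVP; the set assigned each saddle point to its reaction with a trained classifier and reports no path followed from any of them at a DFT level; bond orders and charges are ours, at B3LYP-D3(BJ)/def2-SVP on the data set's geometries. On the two barriers: the blind forecast that the 1-(dimethylamino)vinyl member would have the lower barrier does not hold: the barrier in electronic energy at B3LYP-D3/TZVP in the gas phase (above the separate reactants, each as the data set optimised it on its own) for the methyl(vinyl)amino member, 71.7 kcal/mol, and that for the 1-(dimethylamino)vinyl member, 71.0 kcal/mol, are about the same. Set against each other, the barrier in electronic energy at B3LYP-D3/TZVP in the gas phase (above the separate reactants, each as the data set optimised it on its own) of the 1-(dimethylamino)vinyl member and that of the methyl(vinyl)amino member lie 0.7 kcal/mol apart, which counts as about the same.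

What do the two saddle points show? A word on terms comes beforehand: by bond order is meant the Wiberg bond order in the IAO basis, by charge the IAO charge, at B3LYP-D3(BJ)/def2-SVP on the data set's geometries. The group stands on C7. The bond to ask about next is C7-Ha. The calculation finds that O6-Hb is further along than C7-Ha at the transition state of the methyl(vinyl)amino member, and that Hb-Ha is further along than C7-Ha at the transition state of the methyl(vinyl)amino member. For the other member, at the transition state of the 1-(dimethylamino)vinyl member, O6-Hb is further along than C7-Ha, and at the transition state of the 1-(dimethylamino)vinyl member, C7-Ha is less advanced than Hb-Ha. On the position, the calculation finds that the transition state is central in both members. Which quantities stay put between the members? The calculation finds that the two members are about the same in the mean share of their change in bond order that the three forming and breaking bonds have made, the charge on Hb and the synchronicity, all at the transition state.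

Where does charge sit on the reacting atoms? On the carbon that carries the varied group, the charge on C7 at the transition state of the methyl(vinyl)amino member, 0.52 e, is more positive than that at the transition state of the 1-(dimethylamino)vinyl member, 0.44 e. On the hydrogen bound for that carbon, the charge on Ha at the transition state of the methyl(vinyl)amino member, -0.54 e, is more negative than that at the transition state of the 1-(dimethylamino)vinyl member, -0.43 e. On the oxygen, the charge on O6 at the transition state of the 1-(dimethylamino)vinyl member, -0.52 e, is more positive than that at the transition state of the methyl(vinyl)amino member, -0.55 e.

What is left is the product side, `C=CN(C)C(N)O` and `C=C(C(N)O)N(C)C`. The calculation gives this comparison: the reaction energy in electronic energy at B3LYP-D3/TZVP in the gas phase (between the molecules of the two sides, each as the data set optimised it on its own) for the methyl(vinyl)amino member, 1.7 kcal/mol, is higher than that for the 1-(dimethylamino)vinyl member, -1.4 kcal/mol.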